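`O=[N+]([O-])c1ccc(C[C:6]#[CH:5])cc1.C[BH:2]C>>C[B:2](C)[C:6](Cc1ccc([N+](=O)[O-])cc1)=[CH2:5]`

`Brc1ccc(C[C:6]#[CH:5])cc1.C[BH:2]C>>C[B:2](C)[C:6](Cc1ccc(Br)cc1)=[CH2:5]`

The pair shown is made of two reactions of a single class: each time, from left to right as drawn, a hydroboration of an alkyne by a free monomeric borane, boron and hydrogen adding to one side over four centres.

Same in both: the left-hand side holds two molecules and the right-hand side one. The shared partner is the borane `C[BH:2]C`, with two methyl groups and H2 on B2. The other partner is a terminal alkyne: C5 carries a hydrogen and is triply bonded to C6, and C6 carries a methylene that links it to a benzene ring. In the 4-nitrophenyl member that partner is `[CH:5]#[C:6]Cc1ccc([N+](=O)[O-])cc1` and the product is `[CH2:5]=[C:6](Cc1ccc([N+](=O)[O-])cc1)[B:2](C)C`; in the 4-bromophenyl member they are `[CH:5]#[C:6]Cc1ccc(Br)cc1` and `[CH2:5]=[C:6](Cc1ccc(Br)cc1)[B:2](C)C`. Right-hand side against left, for both members: two new bonds, C6-B2 and C5-H2, and B2-H2 is lost. C6-C5 is drawn triple on the left and double on the right. The one changed group is the ring substituent: a nitro group in the 4-nitrophenyl member, a bromine atom in the 4-bromophenyl member. On each side it stands on the ring carbon opposite the one that carries the methylene. It is on no atom whose bonds change and next to none: the methylene and the ring lie between it and C6.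

Lower means further towards the negative; at 1.0 kcal/mol or less apart, two reaction energies are too close to call; the structures of reactants and products were optimised once, at B3LYP-D3(BJ)/def2-SVP, and their harmonic frequencies come from that level too; the reaction energies compared come from the single level B3LYP-D3(BJ)/def2-SVP, for the gas phase; both reaction energies are defined alike: the difference between the separate, relaxed molecules of the two sides, with the left-hand side subtracted; free energy is meant at 298.15 K, with each molecule as an ideal gas at 1 atm; a product that is one molecule has less free motion than the two reactants had, and only the free energy counts that loss of entropy.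

The 4-nitrophenyl member has a reaction energy of -53.8 kcal/mol in electronic energy, the 4-bromophenyl member one of -54.3 kcal/mol: too close to call, the difference being 0.5 kcal/mol.

The 4-nitrophenyl member's reaction energy in free energy amounts to -38.6 kcal/mol, the 4-bromophenyl member's to -37.3 kcal/mol, so that the 4-nitrophenyl member lies 1.3 kcal/mol lower.

The 4-bromophenyl member's reaction energy less the 4-nitrophenyl member's equals the energy of an exchange on paper, in which the 4-bromophenyl member's reaction runs forwards and the 4-nitrophenyl member's backwards.

Between electronic energy and free energy the shifts in reaction energy are +15.2 kcal/mol for the 4-nitrophenyl member, +17.0 kcal/mol for the 4-bromophenyl member; that takes the difference from -0.5 kcal/mol to +1.3 kcal/mol: a change of 1.8 kcal/mol.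

In this class, where 90 pairs of 68 reactions are counted, signs aside, the median is 15.7 kcal/mol for a reaction energy's shift and 0.4 kcal/mol for a difference's change, and 0.8 kcal/mol bounds the change in eight pairs out of ten; of 57 pairs with a lower member in electronic energy, that member is still the lower in free energy in 54, the other one in none, and the call is too close in 3; the pairs counted for the class include this pair.

Given a further pair from this class, estimate the difference in free energy by the one in electronic energy; eight times out of ten the two lie within 0.8 kcal/mol; in 54 of the 57 ranked pairs the lower member stays the same; single reaction energies are shifted at least twice as much, 15.7 kcal/mol against 0.4 kcal/mol in the median; agreement between the two settings is counted; the accuracy of the harmonic treatment is a separate matter.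

Carried over unchanged, this pair's difference would be off by 1.8 kcal/mol, outside the 0.8 kcal/mol allowed; and a ranking is possible in free energy (the 4-nitrophenyl member lower) but not in electronic energy.

How often such an estimate holds was counted on some computed cases of the class; for further cases it may hold less often.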